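I start with what is drawn. The diene is `[CH2:5]=[CH:3][C:9](=[CH2:2])S(C)(=O)=O`. Its four-carbon chain runs C5, C3, C9, C2. C5 and C2 are the methylene ends. C9 is an inner carbon, and it carries the methylsulfonyl group. C3 bears only a hydrogen.

The other molecule is `O=C1[CH:7]=[CH:1]CO1`, a five-membered lactone. Its ring double bond is C7-C1. C7 is joined to the carbonyl carbon. C1 is joined to the methylene group next to the ring oxygen.

Now I pair the ends. The product is `CS(=O)(=O)[C:9]1=[CH:3][CH2:5][C@@H:7]2C(=O)OC[C@@H:1]2[CH2:2]1`. C5-C7 forms. C2-C1 forms. Those are the two new bonds. C5-C3 drops to a single bond, C9-C2 drops to a single bond, and C7-C1 drops to a single bond. C3-C9 rises to a double bond. So the sulfonyl group ends up on a ring alkene carbon, and the lactone is fused to the new carbocycle at C7 and C1.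

At the saddle point the reacting atoms form a ring of six atoms, and the approach is endo. The geometries, the saddle point's and those of the minima on both sides, were optimised at B3LYP-D3(BJ)/def2-SVP. All further levels are single points on them.

What do I want to know? How high is the barrier at the geometry's own level? What does each of the three further levels give for it? And what does each give for the reaction energy?

I fix my convention before any energy: unless something else is named, an energy here is an electronic energy at B3LYP-D3(BJ)/def2-SVP in the gas phase, and a barrier is counted from the separated molecules.

The barriers come next, all four in one line: on the geometries optimised at B3LYP-D3(BJ)/def2-SVP, the saddle point's and those of the minima on both sides, the barrier in electronic energy above the separated molecules in the gas phase comes to 8.6 kcal/mol at B3LYP-D3(BJ)/def2-SVP, 8.7 kcal/mol at B3LYP-D3(BJ)/6-31G(d), 13.8 kcal/mol at M06-2X/6-311+G(d,p) and 7.4 kcal/mol at PBE0-D3(BJ)/def2-SVP.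

Then the reaction energies, in the same order. At the geometry's own level the calculation finds a -47.7 kcal/mol reaction energy in electronic energy between the separate, relaxed molecules of the two sides at B3LYP-D3(BJ)/def2-SVP in the gas phase. With the second basis set I get a -47.2 kcal/mol reaction energy in electronic energy between the separate, relaxed molecules of the two sides at B3LYP-D3(BJ)/6-31G(d)//B3LYP-D3(BJ)/def2-SVP in the gas phase. The third entry is a -47.9 kcal/mol reaction energy in electronic energy between the separate, relaxed molecules of the two sides at M06-2X/6-311+G(d,p)//B3LYP-D3(BJ)/def2-SVP in the gas phase. The fourth is a -58.1 kcal/mol reaction energy in electronic energy between the separate, relaxed molecules of the two sides at PBE0-D3(BJ)/def2-SVP//B3LYP-D3(BJ)/def2-SVP in the gas phase.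

Now the shifts of the barrier against the geometry's own level. I keep the order. In electronic energy in the gas phase, the change from B3LYP-D3(BJ)/def2-SVP to B3LYP-D3(BJ)/6-31G(d)//B3LYP-D3(BJ)/def2-SVP moves the barrier, counted from the separated molecules, by 0.1 kcal/mol, which counts as about the same. In electronic energy in the gas phase, the change from B3LYP-D3(BJ)/def2-SVP to M06-2X/6-311+G(d,p)//B3LYP-D3(BJ)/def2-SVP raises the barrier, counted from the separated molecules, by 5.2 kcal/mol. In electronic energy in the gas phase, the change from B3LYP-D3(BJ)/def2-SVP to PBE0-D3(BJ)/def2-SVP//B3LYP-D3(BJ)/def2-SVP lowers the barrier, counted from the separated molecules, by 1.2 kcal/mol.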